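Reactant end of the path, nothing changed yet: two molecules, `O=c1o[cH:8][cH:5][cH:6][cH:9]1` and `COC(=O)[C:1](Cl)=[CH2:3]`. The whole step as drawn is `O=c1o[cH:8][cH:5][cH:6][cH:9]1.COC(=O)[C:1](Cl)=[CH2:3]>>COC(=O)[C@:1]1(Cl)[C@H:8]2OC(=O)[C@H:9]([CH:6]=[CH:5]2)[CH2:3]1`. As drawn, from left to right, this step is a Diels-Alder reaction of a 2-pyrone with an alkene.

The ring partner has six ring atoms: one ring oxygen and five carbons, one of those five being the carbonyl carbon. Going round from the ring oxygen, I meet C8, C5, C6, C9, then the carbonyl carbon, which closes the ring. So C8 is bound to the ring oxygen, and C9 to the carbonyl carbon.

The other partner is an alkene with the double bond C3-C1. C3 is a methylene end; C1 carries a chlorine and the methyl ester group.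

Two bonds form: C9-C3 and C8-C1. Each joins a ring carbon to an alkene carbon. C3-C1 drops to a single bond. C9-C6 and C5-C8 drop to single bonds, and C6-C5 rises to a double bond.

The product is `COC(=O)[C@@:1]1(Cl)[CH2:3][C@H:9]2[CH:6]=[CH:5][C@@H:8]1OC2=O`. Every atom of both partners stands in it. C8 and C9 are now joined by three bridges: C1 with C3, C5 with C6, and the ring oxygen with the carbonyl carbon. C1 holds the chlorine, the ester group, and its bonds to C3 and C8.

For these notes, the level is B3LYP-D3(BJ)/def2-SVP in the gas phase and the energies are given in electronic energy, unless something else is named; a barrier is counted from the complex of the two partners. Also, the bond orders are of Wiberg's kind, in the IAO basis. The path has a single stage.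

Watch C9 with C3 and C8 with C1 along the path: the point at 5% of the stretch of the path in which the bonds change has an electronic energy at B3LYP-D3(BJ)/def2-SVP in the gas phase of 9.3 kcal/mol above the complex of the two partners, with 2.54 Å for C9-C3 (bond order 0.08), 2.77 Å for C8-C1 (0.04).

Where does the transition state lie? 47% of the stretch of the path in which the bonds change lies before the transition state. Judged by how far the bond changes have come at the transition state, 41% on average (under 40% early, over 60% late), the transition state is central; the per cent of the stretch says where it lies on the way, which is another measure.

How high is it? The climb comes out as a 21.9 kcal/mol barrier in electronic energy above the complex of the two partners at B3LYP-D3(BJ)/def2-SVP in the gas phase. Next to it I keep a 24.8 kcal/mol barrier in electronic energy above the complex of the two partners at ωB97M-V/def2-TZVP//B3LYP-D3(BJ)/def2-SVP in the gas phase.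

The shape of the transition state is s-cis: the non-reacting carbonyl group on C1 has its oxygen on the same side of its bond to C1 as the double bond C3-C1.

Back to the pairs C9-C3 and C8-C1: the point at 51% of the stretch of the path in which the bonds change has an electronic energy at B3LYP-D3(BJ)/def2-SVP in the gas phase of 21.6 kcal/mol above the complex of the two partners, with 1.98 Å for C9-C3 (bond order 0.56), 2.32 Å for C8-C1 (0.34).

The path goes on beyond the point at 51% of that stretch: the energy there is still 38.2 kcal/mol above the minimum at the product end of the path. The balance of the step is a -16.6 kcal/mol reaction energy in electronic energy between the minima at the two ends of the path at B3LYP-D3(BJ)/def2-SVP in the gas phase.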